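`C1CC([C:7]#[N+:4][S-:5])C1.CS[CH:6]=[CH2:2]`

Two new bonds, C7-C2 and S5-C6, have to be made in `C1CC([C:7]#[N+:4][S-:5])C1.CS[CH:6]=[CH2:2]>>CS[C@@H:6]1[S:5][N:4]=[C:7](C2CCC2)[CH2:2]1`, and the drawn structures mark no bond as lost outright: C7-N4 drops from a triple to a double bond and C2-C6 drops to a single bond. On the left stands a nitrile sulfide. Its chain of three atoms runs from C7 through N4 to S5, with a formal plus charge on N4 and a formal minus charge on S5. The cyclobutyl group on C7 is a saturated ring of four carbons, and none of its bonds appears among those that change. The partner is methyl vinyl sulfide, whose double bond joins C6, the carbon that bears the methylthio group, to C2, a methylene end. The sulfur of that group is a spectator: its links to C6 and to the methyl carbon are drawn unchanged on both sides. The ends of the three-atom chain are C7 and S5, and the ends of the double bond are C2 and C6. The product as drawn joins S5 to C6 and C7 to C2, which places the ring sulfur and the methylthio sulfur on the same carbon. Read round the product, the five ring atoms run C6, S5, N4, C7, C2 and back to C6. C6 now carries a hydrogen, two sulfurs and C2, and it is a stereocentre with the configuration drawn. C2 is a methylene group between C6 and C7, N4 stays bonded to S5, and the product as drawn has no charged atom. All of this is one step with one saddle point, reached from the complex of the two partners. How high does that saddle point stand above the complex?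

No structure was relaxed in a solvent: each number there rests on single points at the gas-phase geometries and is set against the gas phase; energies are electronic, at B3LYP-D3(BJ)/def2-SVP, the barrier counted from the complex of the two partners; 0.5 kcal/mol or less counts as about the same. For this step the calculation finds a barrier of 11.4 kcal/mol in the gas phase. The conductor-like model lowers the barrier by 0.1 kcal/mol in acetonitrile and leaves it unchanged to the tenth of a kcal/mol in toluene: both count as about the same as in the gas phase. SMD lowers the barrier by 0.3 kcal/mol in acetonitrile and leaves it unchanged to the tenth of a kcal/mol in toluene: both count as about the same as in the gas phase. For each solvent the two continuum models, the conductor-like one and SMD, give barriers within 0.5 kcal/mol of each other. The charges are IAO charges. The labelled atoms are, as drawn, C7, N4 and S5 of the three-atom chain and C6 and C2 of the vinyl group; at them C7-C2 and S5-C6 form, C7-N4 drops to a double bond and C2-C6 drops to a single bond. At the transition state the labelled atoms bear about as much charge, signs aside, as at the reactant end of the path. Take 100 steps computed alike whose labelled atoms bear about as much charge, signs aside, at the transition state: acetonitrile in the conductor-like model lowers the barrier in 48 of them, leaves it about the same in 35 and raises it in 17; this step is among the 35 with about the same barrier; in SMD acetonitrile leaves this step's barrier about the same.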